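The bonds to watch in `C[C@@H:4]1[CH:3]=[C:6](C(=O)C(F)(F)F)[CH2:7][S:9]1(=O)=O>>C/[CH:4]=[CH:3]\[C:6](C(=O)C(F)(F)F)=[CH2:7].O=[S:9]=O` are C4-S9 and C7-S9. The step drawn here, read from left to right, is a cheletropic loss of sulfur dioxide from a 3-sulfolene to a diene. The reactant `C[C@@H:4]1[CH:3]=[C:6](C(=O)C(F)(F)F)[CH2:7][S:9]1(=O)=O` is a five-membered ring of one sulfur atom and four carbon atoms. Its sulfur, S9, carries two doubly bonded oxygen atoms and is joined to C4 and C7. C4 bears a methyl group and one hydrogen, and it is a stereocentre with the configuration drawn. C3 bears one hydrogen and is double-bonded to C6. C6 carries the trifluoroacetyl group, and C7 is a methylene group lying between C6 and S9. The product side holds two separate molecules: the open-chain diene `[CH2:7]=[C:6](/[CH:3]=[CH:4]\C)C(=O)C(F)(F)F` and sulfur dioxide `O=[S:9]=O`. No pair of atoms is newly joined on this side. C4-S9 breaks, C7-S9 breaks, and S9 leaves with its two oxygen atoms. C4-C3 rises to a double bond, C6-C7 rises to a double bond, and C3-C6 drops to a single bond. In the diene, C7 is a methylene end, and C4 is no longer a stereocentre: it is an alkene carbon bearing the methyl group and one hydrogen, and the methyl group is drawn cis to C6 across C4-C3. Electronic energies in the gas phase are used throughout; the geometries come from B3LYP-D3(BJ)/def2-SVP and stay the same at both levels; by reaction energy is meant the difference between the separate, relaxed molecules of the two sides. At B3LYP-D3(BJ)/def2-SVP this step's reaction energy is 12.7 kcal/mol; at ωB97M-V/def2-TZVP it is 20.9 kcal/mol; that is a shift of +8.2 kcal/mol. Among the 493 steps counted for this class, the median shift is +8.8 kcal/mol and eight of ten fall between +7.6 kcal/mol and +10.1 kcal/mol; this step is among those counted and lies inside that span. With a further step of this class in hand, the reaction energy at ωB97M-V/def2-TZVP is estimated as the one at B3LYP-D3(BJ)/def2-SVP plus 8.8 kcal/mol, allowing 1.3 kcal/mol (how far the span above reaches from its median); such a margin covers the move from one level to the other and says nothing of the error left at the second. This step by the rule: 12.7 kcal/mol plus 8.8 kcal/mol comes to 21.5 kcal/mol; the calculation at ωB97M-V/def2-TZVP has 20.9 kcal/mol; the difference, 0.6 kcal/mol, is inside the margin.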